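`Clc1ccc2[c:1]([C:8](=[O:3])[O-:7])[n:10][o:9][c:5]2c1`

The reactant is a benzene ring fused to a five-membered ring, with a chlorine atom on the benzene part. In the fused ring, C1 is bonded to N10, N10 to O9 and O9 to C5. The carbon next to C1 is bonded to C5, which closes that ring. A carboxylate group stands on C1: its carbon is C8, which carries O3 and O7, and the negative charge is drawn on O7. The nitrogen N10 is thus next to the carbon that bears the carboxylate group, and O9 links N10 to C5 of the benzene ring. The step as drawn is `Clc1ccc2[c:1]([C:8](=[O:3])[O-:7])[n:10][o:9][c:5]2c1>>[O:3]=[C:8]=[O:7].Clc1ccc([C:1]#[N:10])[c:5]([O-:9])c1`. The step drawn here, read from left to right, is a Kemp decarboxylation, in which a 1,2-benzisoxazole-3-carboxylate loses carbon dioxide in one step as the N-O bond breaks.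

On the right stand carbon dioxide, made of C8, O3 and O7, and a benzene ring with a cyano group, C1 and N10, and the negative charge on O9, which stays on C5. C1 stays on the benzene ring as the carbon of the cyano group, and N10 stays on C1. The reactant carries one negative charge, and so does the product side, where it is drawn on O9. Two bonds break, C8-C1 and N10-O9. As drawn, O7-C8 rises to a double bond and C1-N10 rises to a triple bond.

The bond orders are of Wiberg's kind, in the IAO basis. The level is B3LYP-D3(BJ)/ma-def2-SVP (with p functions on hydrogen) in a conductor-like polarizable continuum model of acetonitrile and the energies are given in electronic energy, unless something else is named; a barrier is counted from the minimum at the reactant end of the path; the geometries were optimised in that medium too. The bonds to read are C8-C1, the link between the carboxylate group and the fused ring, and N10-O9, the link inside that ring. At 1% of the stretch of the path in which the bonds change the electronic energy at B3LYP-D3(BJ)/ma-def2-SVP (with p functions on hydrogen) in a conductor-like polarizable continuum model of acetonitrile is 3.6 kcal/mol above the minimum at the reactant end of the path, with C8-C1 at 1.56 Å (bond order 0.87), N10-O9 at 1.47 Å (0.98).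

Where along the path does the transition state lie? The transition state lies at 55% of the stretch of the path in which the bonds change. The two breaking bonds have made 55% of their change in bond order at the transition state, on average: by that measure (under 40% early, over 60% late) it is central; where it lies on the way, in per cent of the stretch, is another measure. For C8-C1 and N10-O9 at the transition state, at 55% of the stretch of the path in which the bonds change the electronic energy at B3LYP-D3(BJ)/ma-def2-SVP (with p functions on hydrogen) in a conductor-like polarizable continuum model of acetonitrile is 19.4 kcal/mol above the minimum at the reactant end of the path, with C8-C1 at 1.80 Å (bond order 0.51), N10-O9 at 2.10 Å (0.36). At 55% of that stretch the path is not yet at its end: the energy there lies 46.2 kcal/mol above the minimum at the product end of the path. The step has a reaction energy in electronic energy between the minima at the two ends of the path at B3LYP-D3(BJ)/ma-def2-SVP (with p functions on hydrogen) in a conductor-like polarizable continuum model of acetonitrile that comes to -26.8 kcal/mol.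

How high is the barrier of this step? The calculation gives a 19.4 kcal/mol barrier in electronic energy above the minimum at the reactant end of the path at B3LYP-D3(BJ)/ma-def2-SVP (with p functions on hydrogen) in a conductor-like polarizable continuum model of acetonitrile. Beside it stands a 27.1 kcal/mol barrier in electronic energy above the minimum at the reactant end of the path at ωB97M-V/def2-TZVP//B3LYP-D3(BJ)/ma-def2-SVP (with p functions on hydrogen) in a conductor-like polarizable continuum model of acetonitrile.

Do C8-C1 and N10-O9 change together, or does one of them move ahead of the other? Along the path N10-O9 changes before C8-C1. N10-O9 reaches half of its change at 43% of the stretch of the path in which the bonds change, and C8-C1 reaches half of its change at 58% of that stretch. At the transition state, N10-O9 is further along than C8-C1.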